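Start with what goes in, and keep your eye on the labels. The first reaction begins from `C[CH:2]([NH2:12])[NH:7][CH:11](N)O`, and the second reaction begins from `C/C=[N:8]\[NH:5][CH2:3][CH:4]=O`.

Read the starting molecule of the first reaction from the left. A methyl group sits on C2, and C2 also carries one hydrogen and the amino group of N12. C2 is bonded to N7, which bears one hydrogen of its own and links on to C11. C11 holds H11, an amino group and a hydroxyl group. You have a short chain, then, with two nitrogens on C2 and two nitrogens and an oxygen on C11. Hydrogens stand on every one of those groups and on C2, N7 and C11, and H11 is the one among them that moves.

Now read the starting molecule of the second reaction the same way. A methyl group sits on a carbon that is double-bonded to N8. N8 is single-bonded to N5, and you see two nitrogens next to each other in the chain. N5 bears one hydrogen and is bonded to C3, a methylene carbon. C3 is bonded to C4, and C4 is the carbon of an aldehyde group, with a double bond to oxygen and one hydrogen. Hydrogens stand on the methyl group, on the carbon beside N8, on N5, on C3 and on C4, and none of them carries a label.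

What happens in the first reaction? H11 moves from C11 to N12. C11-H11 breaks and N12-H11 forms. C2-N12 breaks, and C2-N7 rises to a double bond. N12 leaves with its own two hydrogens and H11 as a third, and that is ammonia, `[NH3:12]`. The chain that remains is `C/[CH:2]=[NH+:7]\[C-:11](N)O`. Look at what is new in it. C2 now has a double bond to N7, N7 carries a formal plus and still holds its hydrogen, and C11 carries a formal minus. C11 keeps its amino group and its hydroxyl group, and it has no bond to hydrogen at the end. C2 keeps its methyl group and its hydrogen.

Turn to the second reaction, where C4 changes partner. C3-C4 breaks, N5-N8 breaks, and C4-N8 forms. C3-N5 rises to a double bond. At the transition state the reacting atoms form a ring of four atoms. The aldehyde group travels whole from C3 to N8: C4 keeps its double bond to oxygen and its hydrogen. C3 and N5 leave as the imine `[NH:5]=[CH2:3]`, with two hydrogens on C3 and one on N5. The other end of the chain becomes `C/C=[N:8]/[CH:4]=O`, where N8 keeps its double bond to the carbon with the methyl group and is now bonded to C4.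

Now compare the two drawings. In each, two bonds break, one bond forms and one bond rises to a double bond. Each ends with a carbon-nitrogen double bond at a place where the start has a single bond. The bonds themselves differ. The first reaction breaks one carbon-hydrogen bond and one carbon-nitrogen bond and forms a nitrogen-hydrogen bond; the second reaction breaks one carbon-carbon bond and one nitrogen-nitrogen bond and forms a carbon-nitrogen bond. Much else differs as well. The first reaction's chain ends with a formal plus and a formal minus, while the second reaction's drawings carry no formal charge at either end. Oxygen sits in a hydroxyl group in the first reaction and in an aldehyde group in the second.

Side by side, one or more of the bonds that form or break in the first reaction end at a hydrogen atom, in the second reaction none does; both start from one molecule and end as more than one; the two are paired because their electronic barriers lie within 5.0 kcal/mol, their heavy atoms within three, they share no molecule and are not of one class.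

All barriers here stand at ωB97M-V/def2-TZVP on geometries from B3LYP-D3(BJ)/def2-SVP in the gas phase; each barrier is counted from the minimum at the reactant end of the path. Zero-point and thermal terms come from a frequency calculation at B3LYP-D3(BJ)/def2-SVP, at 298.15 K.

For the first reaction, in kcal/mol: 74.2 in electronic energy, 69.6 with zero-point energy, 69.6 as an enthalpy, 69.9 as a free energy (harmonic, 1 atm), 69.7 as a free energy (low modes after Grimme, 1 M). From electronic energy to free energy, the second reaction's barrier in kcal/mol reads 69.2 (electronic energy), 66.9 (zero-point energy added), 66.7 (enthalpy), 67.6 (free energy, harmonic, 1 atm), 67.3 (free energy, low modes after Grimme, 1 M).

From 1 atm to 1 M neither free-energy barrier moves: in each reaction one species becomes one saddle point. The low modes' treatment after Grimme moves the first reaction's barrier by about -0.1 and the second's by about -0.4 kcal/mol in the last step, apart from the standard state.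

In electronic energy the first reaction's barrier is the higher by 5.0 kcal/mol, in free energy (low modes after Grimme, 1 M) by 2.4 kcal/mol: the gap has shrunk by 2.6 kcal/mol. Step by step, the first reaction's barrier less the second's changes by -2.3 with zero-point energy, by +0.2 on the way to enthalpy, by -0.6 on the way to free energy and by +0.1 kcal/mol in the last step; a plus raises the first reaction's barrier against the second's. Of the four steps zero-point energy moves the gap most; among pairs of this kind (a hydrogen at the changing bonds in one reaction alone; both from one molecule to more than one) chosen as this one is, computed alike, in which one step leads at all, it is that step in 81 of every 100. Adding zero-point energy moves the first reaction's barrier by -4.6 and the second reaction's by -2.3 kcal/mol: the first reaction's step is the lower.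

Back in the drawing, C11-H11 is the bond on the carbon that carries the hydroxyl group and an amino group, next to N7 in the chain. The drawings show eleven bonds to hydrogen at the start of the first reaction and eight at the start of the second. The first reaction has eleven modes above 2,500 cm-1 in the reactant and ten at the saddle point; the second has eight and eight; in both the first count equals the number of bonds to hydrogen atoms; C11-H11, the one bond to hydrogen that breaks in the first reaction, stands beside one such mode that is missing at its saddle point; the second reaction has no bond to hydrogen that breaks and keeps every such mode. The modes above 2,500 cm-1 move the first reaction's barrier by -4.6 and the second's by +0.2 kcal/mol: the first reaction's part is the lower; all other modes together move the first's by 0.0 and the second's by -2.5 kcal/mol. In this pair, as in 82 of 100 of its kind, the lower zero-point step is that of the reaction with a hydrogen among the atoms whose bonds form or break; here every pair of the kind is counted, whichever step leads, and only the two zero-point steps are compared. In the first reaction one stretch of a bond to hydrogen, a mode above 2,500 cm-1, is there in the reactant and not at the saddle point: that of the bond that breaks; its zero-point energy comes off the barrier; the modes above 2,500 cm-1 put 4.8 kcal/mol between the two zero-point steps, and all other modes together close 2.5 kcal/mol of that gap again.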